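The reaction as drawn is `C[C:5]1=[CH:7][S:4][C@H:8]1F>>C/[C:5]([CH:7]=[S:4])=[CH:8]\F`, with a fluorine on C8 and a methyl group on its neighbour C5.

The step drawn here, read from left to right, is a four-electron ring opening of a 2H-thiete.

The reactant, `C[C:5]1=[CH:7][S:4][C@H:8]1F`, is a four-membered ring of one sulfur and three carbons, and that ring holds one carbon-carbon double bond. C5 and C7 share this double bond, and S4 is joined by single bonds to C7 and C8. The product, `C/[C:5]([CH:7]=[S:4])=[CH:8]\F`, is an open chain, a thioaldehyde that also carries a fluorinated alkene. S4-C8 breaks, and it is the one bond gone on the product side. No pair of atoms that stands unbonded in the reactant is bonded in the product. S4-C7 rises to a double bond, which is the thioaldehyde group. C5-C8 rises to a double bond as well, and C7-C5 drops to a single bond. C8, a stereocentre in the reactant, is an alkene carbon in the product, and the drawing places its fluorine cis to the methyl group across C5-C8.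

Geometries, harmonic frequencies and energies are all computed at B3LYP-D3(BJ)/def2-SVP in the gas phase; a reaction energy here is the product side's energy less the reactant side's, taken between the reactant and the product, each at its lowest located minimum; in this class one molecule becomes another; each species counts as an ideal gas at 1 atm, 298.15 K. The electronic reaction energy of this step, -12.8 kcal/mol, becomes -13.3 kcal/mol in free energy: the correction amounts to -0.5 kcal/mol. -0.9 kcal/mol is the entropy term by itself: with the count of molecules unchanged, translation carries over and rotation nearly so; the rest of the correction, +0.4 kcal/mol, is zero-point energy and thermal enthalpy. For the 14,077 computed steps of whatever class in which one molecule becomes another, the largest with 26 non-hydrogen atoms, the corrections have their median at 0.0 kcal/mol; -1.7 kcal/mol to +2.8 kcal/mol holds four in five; for a step whose class is not counted, that gives: the electronic reaction energy as it stands, margin 2.8 kcal/mol. In this one class 52 steps are counted: median correction -0.9 kcal/mol, four fifths of them between -1.5 kcal/mol and -0.2 kcal/mol; the step told here stands inside that range. With the class known, take 0.9 kcal/mol off a further step's electronic reaction energy to get the one in free energy, with a margin of 0.7 kcal/mol (how far that range reaches from its median); the margins told here describe the correction's spread, not the reaction energy's accuracy. On this step the coarser rule adds nothing: -12.8 kcal/mol against -13.3 kcal/mol computed, 0.5 kcal/mol apart, inside the coarser rule's margin of 2.8 kcal/mol. The class's rule, worked likewise: -12.8 kcal/mol less 0.9 kcal/mol gives -13.7 kcal/mol, 0.4 kcal/mol from the computed -13.3 kcal/mol, inside the class's margin of 0.7 kcal/mol; on this step the class's rule is the closer of the two.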